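`[CuH:3]<-1(<-[P](C)(C)C)(<-[CH:1](Cc2c(nc3nc(cn3c2C)C(=O)c2ccccc2)OC)=[CH2:4]1)<-[P](C)(C)C`

The fused ring system full of nitrogens comes through this step untouched on both sides, along with its methoxy group, its methyl group and its benzoyl group, and the methylene link that ties all of that to C1 stays in place as well. Here is the whole step, a copper hydride alkene complex going over to a copper alkyl: `[CuH:3]<-1(<-[P](C)(C)C)(<-[CH:1](Cc2c(nc3nc(cn3c2C)C(=O)c2ccccc2)OC)=[CH2:4]1)<-[P](C)(C)C>>[Cu:3](<-[P](C)(C)C)(<-[P](C)(C)C)[CH2:4][CH2:1]Cc1c(n2cc(nc2nc1OC)C(c1ccccc1)=O)C`. How do I read the start structure? Arrows mark ligand atoms that lend electrons to the metal, and neighbouring carbons with arrows are held side-on as one unit. What sits on the metal? The ligands on Cu3 at the start include two trimethylphosphine ligands. Cu3 also carries H3 directly, and the alkene C1-C4 completes the set. C4 is the terminal carbon of that alkene, and C1 is the inner carbon with the methylene link. Which atoms move? In the drawing C1-H3 forms while Cu3-H3 and Cu3-C1 break. In the end structure C4 is the carbon bonded to Cu3, and C1 has become a saturated carbon carrying the former H3. The change drawn is an insertion of an alkene into a copper-hydrogen bond that leaves copper on the end carbon. Could the hydrogen have gone to C4 instead? The drawing set the direction of addition, the calculation did not find it, and the direction that puts Cu3 on C1 is not told here. Did any other part of the molecule get a turn, say the benzoyl carbonyl? No other reactive group of the molecule was tried. Now the path itself. Both geometries and energies come from OrbMol v2 (a neural network potential); the potential was trained to reproduce ωB97M-V/def2-TZVPD, and a small network, taught at that level on copper hydride insertions that leave copper on the inner carbon and on like steps at other metals, but on none that leave copper on the end carbon, corrected both geometries and energies. All three points were treated as singlets. What happens around copper and the alkene on the way up? C1-C4 is 1.36 Å in the first minimum and 1.41 Å at the transition state, and Cu3-H3 is 1.59 Å in the first minimum and 1.62 Å in the transition state. Cu3-C1 is 2.22 Å in the first minimum and 2.14 Å in the transition structure, and C1-H3 reads 1.66 Å in the transition state. And the bond lengths in the second minimum? No bond lengths are given for the end, as too few were checked. How does the energy run along the path? The scale is gas-phase electronic energy, from the first minimum. From there the path crosses an 8.8 kcal/mol barrier. The path started from one starting conformer. The second minimum sits 14.3 kcal/mol below the first, which leaves a return barrier of 23.1 kcal/mol. Note to self: zero-point energy is missing from the electronic energies, while a hydrogen moves in this step. Zooming out, what about the rest of the cycle? Just this step of the cycle was calculated.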